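`CC(=O)OC[C:3]1=[N:2][C@H:4](C)[CH2:5]1>>CC(=O)OC[C:3](/[N:2]=[CH:4]\C)=[CH2:5]`

`C[C@@H:4]1[CH2:5][C:3](CC#N)=[N:2]1>>C/[CH:4]=[N:2]\[C:3](CC#N)=[CH2:5]`

Each of the two reactions drawn here, read from left to right, is a four-electron ring opening of a 1-azetine.

The single change between the two structures is the group on C3: the acetoxymethyl member carries an acetoxymethyl group there, the cyanomethyl member a cyanomethyl group. Everything else in the two reactants is identical. Each reactant holds a four-membered ring of one nitrogen and three carbons. Going round it: C3 is double-bonded to N2, N2 is bonded to C4, C4 to C5, and C5, a ring methylene, back to C3. C4 bears a methyl group and one hydrogen. Same bond changes in both reactions, worth writing down once: C5-C4 breaks. N2-C4 rises to a double bond, C5-C3 rises to a double bond, and C3-N2 drops to a single bond. No bond forms between atoms that were unbonded. Now the varied group. C3 stands next to C5, one end of the bond that breaks, and C3 is the atom shared by C3-N2 and C5-C3. In both members a methylene carbon links the group to C3; past that methylene, the acetoxymethyl member has an oxygen bearing an acetyl group, the cyanomethyl member a cyano group. Each product is an open chain running from C4 through N2 and C3 to C5, with C5 a terminal methylene; the methyl group stays on C4, the varied group on C3.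

Gaps of 1.0 kcal/mol or less are left uncalled; both kinds of energy are asked on one set of geometries, optimised at B3LYP-D3(BJ)/def2-SVP, with the harmonic frequencies from there; either member's barrier starts from the reactant at its lowest located minimum; all barriers here come from one level, B3LYP-D3(BJ)/def2-SVP, in the gas phase; for the free energies every molecule counts as an ideal gas at 1 atm and 298.15 K.

In electronic energy the barrier is 36.4 kcal/mol for the acetoxymethyl member and 38.5 kcal/mol for the cyanomethyl member, a gap of 2.1 kcal/mol with the acetoxymethyl member as the lower.

The acetoxymethyl member's barrier stands at 35.0 kcal/mol and the cyanomethyl member's at 36.7 kcal/mol in free energy; the gap is 1.7 kcal/mol, and the lower barrier is the acetoxymethyl member's.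

From electronic energy to free energy the acetoxymethyl member's barrier moves by -1.4 kcal/mol and the cyanomethyl member's by -1.8 kcal/mol; the gap, the cyanomethyl member's barrier less the acetoxymethyl member's, goes from +2.1 kcal/mol to +1.7 kcal/mol: a move of 0.4 kcal/mol.

Over 399 counted pairs, made of 336 reactions of this class, barriers move by 1.6 kcal/mol in the median, gaps by 0.3 kcal/mol, each taken without its sign; in eight of ten pairs the gap moves by 0.7 kcal/mol at most; counted over the 266 pairs whose gap is called in electronic energy: the same order in free energy in 251, the other order in none, too close to call in 15; this pair is one of those counted.

When a further pair of the class is taken up, the gap in electronic energy stands for the gap in free energy, give or take 0.7 kcal/mol in eight cases of ten; against a gap's 0.3 kcal/mol, a barrier's own median move is 1.6 kcal/mol: twice as much or more; what is counted is how the change of the kind of energy carries through a pair, not the error of the harmonic treatment.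

This pair's gap moves by 0.4 kcal/mol, within the 0.7 kcal/mol that eight of ten keep; the acetoxymethyl member has the lower barrier in electronic energy and in free energy alike: the order holds.

How often such an estimate holds was counted on some computed cases of the class; for further cases it may hold less often.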